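In `Clc1ccc(-c2cccc([C:9]3=[CH:2][C:1](=[O:8])[C:5](=[O:7])[O:6]3)c2)cc1>>Clc1ccc(-c2cccc([C:9]([CH:2]=[C:1]=[O:8])=[O:6])c2)cc1.[C-:5]#[O+:7]` the bonds to be broken are O6-C5 and C5-C1, and no two atoms that stand apart in the reactant are joined in the products. The step drawn here, read from left to right, is a loss of carbon monoxide from a furan-2,3-dione to an alpha-oxoketene. The reactant is built on a five-membered ring of one oxygen and four carbons. In ring order these are O6; C5, a carbonyl carbon with O7 as its oxygen; C1, a carbonyl carbon with O8 as its oxygen; C2, which bears one hydrogen; and C9, which is bonded to O6. The two carbonyl carbons are directly bonded to each other, and a double bond joins C2 and C9. C9 also carries a phenyl ring, which bears a second phenyl ring meta to C9, and that second ring has a chlorine para to the link between the two. On the product side C5 and O7 stand apart from everything else as carbon monoxide, drawn with a formal minus charge on C5 and a formal plus charge on O7. The C5-O7 bond rises to a triple bond. The remaining atoms form an open chain, the alpha-oxoketene, with no formal charges. O6 is now bonded to C9 alone, and O6-C9 rises to a double bond, which makes C9 a ketone carbon between the aryl group and C2. C2-C9 drops to a single bond. C1-C2 rises to a double bond, and C1 carries double bonds to both C2 and O8. A reaction energy is the difference between the separate, relaxed molecules of the two sides; the energies are electronic, in the gas phase; one set of geometries, optimised at B3LYP-D3(BJ)/def2-SVP, serves both levels. At B3LYP-D3(BJ)/def2-SVP this step's reaction energy is 22.5 kcal/mol; at B3LYP-D3(BJ)/def2-TZVP it is 16.0 kcal/mol, a shift of -6.5 kcal/mol. Within the class, over 350 counted steps, the median shift is -6.6 kcal/mol and eight of ten fall between -7.7 kcal/mol and -6.1 kcal/mol; this step, one of those counted, lies inside that span. With a further step of this class in hand, its reaction energy at B3LYP-D3(BJ)/def2-SVP less 6.6 kcal/mol stands for the one at B3LYP-D3(BJ)/def2-TZVP, usually to within 1.1 kcal/mol, that span's farthest reach from its median; it is the shift's spread that the margin measures: how near either level comes to the true value is another matter. Worked on this step, 22.5 kcal/mol less 6.6 kcal/mol makes 15.9 kcal/mol; at B3LYP-D3(BJ)/def2-TZVP the calculation gives 16.0 kcal/mol, a gap of 0.1 kcal/mol, inside the margin.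

How often such an estimate holds was counted on some computed cases of the class; for further cases it may hold less often.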